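The bonds to make in `COC(=O)[N-:5]/[N+:4](C)=[N:9]/C.C[Se][CH:8]=[CH2:2]>>COC(=O)[N:5]1[N:4](C)[N:9](C)[C@@H:8]([Se]C)[CH2:2]1` are N9-C8 and N5-C2. The step drawn here, read from left to right, is a 1,3-dipolar cycloaddition of an azimine to an alkene. The dipole, `C/[N:9]=[N+:4](\C)[N-:5]C(=O)OC`, is a chain of three nitrogens running N5, N4, N9. N5 is a terminal nitrogen with the formal minus charge, and it carries a methoxycarbonyl group. N4 is the central nitrogen with the formal plus charge, and it carries a methyl group. N9 is the other terminal nitrogen, double-bonded to N4, and it carries a methyl group as well. The alkene, `[CH2:2]=[CH:8][Se]C`, has two different ends: C8 holds one hydrogen and the methylseleno group, and C2 is a methylene end. The labels fix the pairing: N9 bonds to the selenium-bearing C8, and N5 bonds to the methylene end C2. N9-N4 drops to a single bond. C8-C2 drops to a single bond as well. The product, `COC(=O)[N:5]1[CH2:2][C@H:8]([Se]C)[N:9](C)[N:4]1C`, has a new five-membered ring of three nitrogens and two carbons, and it carries no formal charge. In that ring N5 bears the methoxycarbonyl group, N4 and N9 bear a methyl group each, C2 bears two hydrogens, and C8 bears a hydrogen and the methylseleno group, drawn as a defined stereocentre. The two barriers are taken from the separated molecules; one level serves throughout, B3LYP-D3(BJ)/def2-SVP, for geometries and harmonic frequencies too; free energies are for ideal gases at 1 atm each, 298.15 K; in this class two molecules meet at the saddle point. Three terms lead from the electronic barrier to the free energy of activation: zero-point energy, thermal enthalpy, and minus the temperature times the entropy, each as a change. The electronic barrier of this step, 4.7 kcal/mol, becomes 20.0 kcal/mol in free energy: the correction amounts to +15.3 kcal/mol. +14.4 kcal/mol is the entropy term by itself: where two molecules moved and turned freely, one unit does so at the saddle point, and the rest has become vibration. +15.4 kcal/mol is the median correction over 198 of the class's steps, and +14.1 kcal/mol to +16.4 kcal/mol holds four in five of them; the step told here lies inside that range. To estimate a further step of this class, add 15.4 kcal/mol to its electronic barrier and expect to be within 1.3 kcal/mol, as for at least four in five counted steps. Checked on this step itself: 20.1 kcal/mol from the rule, 20.0 kcal/mol from the calculation, a distance of 0.1 kcal/mol, inside the margin.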